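`FC(F)(F)c1cccc([C:3]([S:4][CH2:2][CH:6]=[CH2:7])=[CH2:8])c1`

Trust only the drawing at first. C3 bears a benzene ring with a trifluoromethyl group meta to it, a double bond to the methylene carbon C8, and S4. S4 in turn carries an allyl chain: C2 is a methylene, C6 a methine, and C7 the terminal methylene of the double bond C6-C7. The benzene ring sits on C3 and on no other reacting atom; C2, C6, C7 and C8 carry only hydrogen besides their chain partners. The reaction as drawn: `FC(F)(F)c1cccc([C:3]([S:4][CH2:2][CH:6]=[CH2:7])=[CH2:8])c1>>FC(F)(F)c1cccc([C:3](=[S:4])[CH2:8][CH2:7][CH:6]=[CH2:2])c1`. Reading the two sides, C8-C7 forms and S4-C2 breaks. C3-S4 rises to a double bond and C2-C6 rises to a double bond, while C8-C3 and C6-C7 each drop to a single bond.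

The step drawn here, read from left to right, is a Claisen-type [3,3]-sigmatropic rearrangement of an allyl vinyl or allyl aryl ether, sulfide or amine.

Can the drawing alone say how this step should run? The forecaster reasoned that a carbon-sulfur bond would be weak and long. It argued that sulfur should give a barrier below that of the analogous ether, and it guessed a figure for that barrier. The forecaster expected S4-C2 to change before C8-C7 along the path, since that bond would be the weak one. The transition state should sit roughly midway between the two ends. The whole process should run in a single concerted stage.

Any number needs its terms: the level is B3LYP-D3(BJ)/def2-SVP in the gas phase and the energies are given in electronic energy, unless something else is named; a barrier is counted from the minimum at the reactant end of the path. Bond orders are Wiberg bond orders in the IAO basis and charges are IAO charges.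

Where do C8-C7 and S4-C2 stand on the way up to the saddle? At 27% of the stretch of the path in which the bonds change the electronic energy at B3LYP-D3(BJ)/def2-SVP in the gas phase is 14.4 kcal/mol above the minimum at the reactant end of the path, with C8-C7 at 2.38 Å (bond order 0.18), S4-C2 at 2.08 Å (0.76).

Where does the transition state lie? The transition state comes at 46% of the stretch of the path in which the bonds change. The blind forecast that the transition state would be central holds: judged by how far the bond changes have come at the transition state, 47% on average (under 40% early, over 60% late), the transition state is central; the per cent of the stretch says where it lies on the way, which is another measure. At the transition state the six atoms of the reacting ring lie roughly as in the chair form of cyclohexane.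

How high is that saddle? The calculation gives a barrier of 25.7 kcal/mol in electronic energy above the minimum at the reactant end of the path at ωB97M-V/def2-TZVP//B3LYP-D3(BJ)/def2-SVP in the gas phase. Beside it stands a barrier of 19.2 kcal/mol in electronic energy above the minimum at the reactant end of the path at B3LYP-D3(BJ)/def2-SVP in the gas phase. The blind forecast of 25.0 kcal/mol for the barrier in electronic energy above the minimum at the reactant end of the path at B3LYP-D3(BJ)/def2-SVP in the gas phase lies 5.8 kcal/mol over the calculated value.

Do S4-C2 and C8-C7 change in turn, or side by side? At the transition state, S4-C2 and C8-C7 are about equally far along. S4-C2 reaches half of its change at 47% of the stretch of the path in which the bonds change, and C8-C7 reaches half of its change at 48% of that stretch. As to the sequence of these two bonds, the blind forecast that S4-C2 would change before C8-C7 along the path stays open: the calculation does not settle it.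

How many stages does the path run in? The forecast that the path would run in one stage holds: along the path the bonds change in one stage.

And past the saddle, how much is left of S4-C2, and how much has C8-C7 gained? At 73% of the stretch of the path in which the bonds change the electronic energy at B3LYP-D3(BJ)/def2-SVP in the gas phase is 7.6 kcal/mol above the minimum at the reactant end of the path, with C8-C7 at 1.66 Å (bond order 0.87), S4-C2 at 2.52 Å (0.18). At 73% of that stretch the path is not yet at its end: the energy there lies 12.0 kcal/mol above the minimum at the product end of the path. The calculation closes with a reaction energy of -4.4 kcal/mol in electronic energy between the minima at the two ends of the path at B3LYP-D3(BJ)/def2-SVP in the gas phase.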